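Let us start with what is drawn on the board, `C/[CH:7]=[CH:2]/[CH2:1][O:8]/[CH:4]=[CH:9]/F`. An ether oxygen, O8, links a methylene carbon, C1, to a vinyl carbon, C4. C9, the other vinyl carbon, carries the fluorine. On the allyl side, C1 is joined to C2, and C7 carries a methyl group. In the product `C[C@H:7]([CH:2]=[CH2:1])[C@@H:9](F)[CH:4]=[O:8]` the methyl-bearing and the fluorine-bearing carbons are neighbours. The bond C9-C7 forms and O8-C1 breaks. C4-O8 rises to a double bond, and so does C1-C2. C9-C4 drops to a single bond, as does C2-C7. The reacting atoms form a ring of six atoms at the transition state, and its shape here is the boat.

What would we say about the height with no computer at hand? The forecaster reasoned that a boat should cost extra through eclipsing and a contact across the ring. It thought that the methyl group and the fluorine would come close in the boat, and that substituents at both ends of the new bond should slow its making. The forecaster argued that the fluorine would pull electron density out of the enol ether, and that this should push the barrier up. For the reaction energy, the forecaster judged that trading the ether bond for a carbonyl should be the main driving force. It expected some loss from the terminal alkene and from the vinyl fluoride no longer being conjugated with the ether oxygen.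

Now we need an energy convention: what follows is electronic energy at ωB97M-V/def2-TZVP on geometries from B3LYP-D3(BJ)/def2-SVP in the gas phase wherever nothing else is named, with each barrier counted from the reactant at its lowest located minimum. For this boat saddle point the calculation gives a 33.3 kcal/mol barrier in electronic energy above the reactant at its lowest located minimum at ωB97M-V/def2-TZVP//B3LYP-D3(BJ)/def2-SVP in the gas phase. On the height, the blind forecast of 36.0 kcal/mol for the barrier in electronic energy above the reactant at its lowest located minimum at ωB97M-V/def2-TZVP//B3LYP-D3(BJ)/def2-SVP in the gas phase came out 2.7 kcal/mol too high. The product side comes with a -21.0 kcal/mol reaction energy in electronic energy between the separate, relaxed molecules of the two sides at ωB97M-V/def2-TZVP//B3LYP-D3(BJ)/def2-SVP in the gas phase. The blind forecast of -19.0 kcal/mol for the reaction energy in electronic energy between the separate, relaxed molecules of the two sides at ωB97M-V/def2-TZVP//B3LYP-D3(BJ)/def2-SVP in the gas phase came out 2.0 kcal/mol too high, which counts as a hit.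

The same saddle point can carry other numbers, and we write them side by side: with the saddle point and the minima on both sides kept as optimised at B3LYP-D3(BJ)/def2-SVP, the barrier in electronic energy above the reactant at its lowest located minimum in the gas phase comes to 26.3 kcal/mol at B3LYP-D3(BJ)/def2-SVP, 34.6 kcal/mol at M06-2X/6-31G(d), 31.8 kcal/mol at ωB97X-D/6-311+G(d,p), 33.1 kcal/mol at ωB97X-D/def2-TZVP and 33.3 kcal/mol at ωB97M-V/def2-TZVP. We take the shifts one by one: set against B3LYP-D3(BJ)/def2-SVP, M06-2X/6-31G(d)//B3LYP-D3(BJ)/def2-SVP raises the barrier, counted from the reactant at its lowest located minimum, by 8.3 kcal/mol, both in electronic energy in the gas phase. Next on the board, set against B3LYP-D3(BJ)/def2-SVP, ωB97X-D/6-311+G(d,p)//B3LYP-D3(BJ)/def2-SVP raises the barrier, counted from the reactant at its lowest located minimum, by 5.4 kcal/mol, both in electronic energy in the gas phase. With the triple-zeta basis, set against B3LYP-D3(BJ)/def2-SVP, ωB97X-D/def2-TZVP//B3LYP-D3(BJ)/def2-SVP raises the barrier, counted from the reactant at its lowest located minimum, by 6.8 kcal/mol, both in electronic energy in the gas phase.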